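All four paths start from the same two molecules, the diene `CO[C:3]1=[CH:2][CH:7]=[CH:6]C1` and the alkene `N#C/[CH:1]=[CH:4]/Cl`. What do they share beyond that? On the diene, C3 carries the methoxy group, and the chain of reacting carbons runs C3, C2, C7, C6. On the alkene, C1 carries the cyano group and C4 carries the chlorine. Two new bonds form between the molecules on every path, and the reacting atoms form a ring of six atoms at the transition state. C2-C7 rises to a double bond. C3-C2 and C7-C6 drop to a single bond, and C4-C1 drops to a single bond as well.

Where, then, is the fork? It lies in the alkene carbon that bonds to C3. On the two meta paths, C3-C4 and C6-C1 are the new bonds: the methoxy carbon joins the carbon with the chlorine. You can read this in `CO[C:3]1=[CH:2][CH:7]=[CH:6]C1.N#C/[CH:1]=[CH:4]/Cl>>CO[C@@:3]12C[C@@H:6]([CH:7]=[CH:2]1)[C@H:1](C#N)[C@H:4]2Cl`. On the two ortho paths, C3-C1 and C6-C4 are the new bonds: the methoxy carbon joins the carbon with the cyano group, as in `CO[C:3]1=[CH:2][CH:7]=[CH:6]C1.N#C/[CH:1]=[CH:4]/Cl>>CO[C@@:3]12C[C@@H:6]([CH:7]=[CH:2]1)[C@H:4](Cl)[C@H:1]2C#N`. Within each pair the new bonds are the same and the paths go by different names, endo and exo. Exo meta leads to `CO[C@]12C=C[C@H](C1)[C@H](C#N)[C@H]2Cl` and endo meta to `CO[C@]12C=C[C@H](C1)[C@@H](C#N)[C@@H]2Cl`. Endo ortho leads to `CO[C@]12C=C[C@H](C1)[C@H](Cl)[C@H]2C#N` and exo ortho to `CO[C@]12C=C[C@H](C1)[C@@H](Cl)[C@@H]2C#N`.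

That leaves you with some open questions. How high is each barrier? Does the fork between meta and ortho count for anything, and does the name endo or exo? What distinguishes the four transition states from one another?

We need one convention before we walk the paths: by bond order is meant the Wiberg bond order in the IAO basis, by charge the IAO charge, at B3LYP-D3(BJ)/def2-SVP. Now, how far has each path come at its transition state? The transition state is early in all four paths. Begin with the meta bonds: on average the two forming bonds stand at 40% of their change in bond order at the transition state of the exo meta path. On average the two forming bonds stand at 39% of their change in bond order at the transition state of the endo meta path. Turn to the ortho bonds: on average the two forming bonds stand at 37% of their change in bond order at the transition state of the endo ortho path. On average the two forming bonds stand at 34% of their change in bond order at the transition state of the exo ortho path.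

How high does each path stand, then? What follows is electronic energy at ωB97M-V/def2-TZVP on geometries from B3LYP-D3(BJ)/def2-SVP in the gas phase wherever nothing else is named, with each barrier counted from the separated molecules. In rising order of the barrier in electronic energy above the separated molecules at ωB97M-V/def2-TZVP//B3LYP-D3(BJ)/def2-SVP in the gas phase: the endo ortho path, 12.5 kcal/mol, and the exo ortho path, 13.1 kcal/mol, about the same; the exo meta path, 15.4 kcal/mol, and the endo meta path, 15.8 kcal/mol, about the same. The series shows a range of 3.3 kcal/mol between the lowest and the highest value of the barrier in electronic energy above the separated molecules at ωB97M-V/def2-TZVP//B3LYP-D3(BJ)/def2-SVP in the gas phase in the series. What about the two ortho paths, taken as a pair? The barrier in electronic energy above the separated molecules at ωB97M-V/def2-TZVP//B3LYP-D3(BJ)/def2-SVP in the gas phase of the exo ortho path and that of the endo ortho path lie 0.6 kcal/mol apart, which counts as about the same. The endo ortho path and the exo ortho path lie too close to name a winner. And across the fork? The barrier in electronic energy above the separated molecules at ωB97M-V/def2-TZVP//B3LYP-D3(BJ)/def2-SVP in the gas phase of the endo ortho path lies 2.9 kcal/mol below that of the exo meta path. The barrier in electronic energy above the separated molecules at ωB97M-V/def2-TZVP//B3LYP-D3(BJ)/def2-SVP in the gas phase of the endo meta path lies 3.3 kcal/mol above that of the endo ortho path.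

Now the reaction energies. On the meta side, the calculation arrives at a reaction energy on the exo meta path of -29.1 kcal/mol in electronic energy between the separate, relaxed molecules of the two sides at ωB97M-V/def2-TZVP//B3LYP-D3(BJ)/def2-SVP in the gas phase. Its endo counterpart comes to a reaction energy on the endo meta path of -28.8 kcal/mol in electronic energy between the separate, relaxed molecules of the two sides at ωB97M-V/def2-TZVP//B3LYP-D3(BJ)/def2-SVP in the gas phase. On the ortho side you meet a reaction energy on the endo ortho path of -30.0 kcal/mol in electronic energy between the separate, relaxed molecules of the two sides at ωB97M-V/def2-TZVP//B3LYP-D3(BJ)/def2-SVP in the gas phase. The exo counterpart has a reaction energy on the exo ortho path of -29.1 kcal/mol in electronic energy between the separate, relaxed molecules of the two sides at ωB97M-V/def2-TZVP//B3LYP-D3(BJ)/def2-SVP in the gas phase.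

What sets the transition states apart? Ask how evenly the two new bonds have formed on each path. In rising order of the synchronicity at the transition state: the exo ortho path, 0.56; the endo ortho path, 0.63; the endo meta path, 0.95, and the exo meta path, 0.99, about the same. Which of the two new bonds has come further, then? On the meta side, C3-C4 and C6-C1 are about equally far along at the transition state of the exo meta path. C6-C1 and C3-C4 are about equally far along at the transition state of the endo meta path. On the ortho side, at the transition state of the endo ortho path, C3-C1 is less advanced than C6-C4. At the transition state of the exo ortho path, C6-C4 is further along than C3-C1.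

Where does the charge sit at these transition states? Take the carbon with the cyano group. In the calculation, the meta pair shows a charge of -0.20 e on C1 at the transition state of the exo meta path and a charge of -0.20 e on C1 at the transition state of the endo meta path. The ortho pair has a charge of -0.27 e on C1 at the transition state of the endo ortho path and a charge of -0.27 e on C1 at the transition state of the exo ortho path. Next, take the carbon with the chlorine. The meta pair shows a charge of -0.16 e on C4 at the transition state of the exo meta path and a charge of -0.18 e on C4 at the transition state of the endo meta path. The ortho pair has a charge of -0.10 e on C4 at the transition state of the endo ortho path and a charge of -0.10 e on C4 at the transition state of the exo ortho path. Finally, go over to the diene and the carbon with the methoxy group. The meta pair shows a charge of 0.23 e on C3 at the transition state of the exo meta path and a charge of 0.23 e on C3 at the transition state of the endo meta path. The ortho pair has a charge of 0.25 e on C3 at the transition state of the endo ortho path and a charge of 0.26 e on C3 at the transition state of the exo ortho path.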